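`CC[CH:3]=[N+:4]=[N-:9].CC[N:1]=[C:8](C)C`

I start with a ring of five atoms: C3, N4, N9, N1 and C8. I write the step down first: `CC[CH:3]=[N+:4]=[N-:9].CC[N:1]=[C:8](C)C>>CC[C@@H:3]1[N:4]=[N:9][N:1](CC)[C:8]1(C)C`. On the left, C3 carries an ethyl group and opens the chain C3, N4, N9, with a formal plus charge on N4 and a formal minus charge on N9. The partner holds the double bond C8-N1. N1 carries an ethyl group and C8 carries two methyl groups. On the right, the formal charges are gone and the five atoms are closed into a ring. C3-C8 is a new bond. N9-N1 is a new bond. So two bonds form. C3-N4 drops to a single bond, and C8-N1 drops to a single bond. The step drawn here, read from left to right, is a 1,3-dipolar cycloaddition of a diazo compound to an imine.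

Now the energy. I have one saddle point and several possible numbers. How high is it? Which kind of energy am I quoting, and from which zero? How far does the number move when I swap the kind of energy? How far when I swap the level? I fix the convention. Unless something else is named, barriers are counted from the separated molecules and given in electronic energy, in the gas phase, at ωB97M-V/def2-TZVP//B3LYP-D3(BJ)/def2-SVP. On that footing the calculation gives a barrier of 20.2 kcal/mol above the separated molecules, in electronic energy at ωB97M-V/def2-TZVP//B3LYP-D3(BJ)/def2-SVP in the gas phase.

I take the kinds of energy in turn. First I have a barrier of 22.2 kcal/mol above the separated molecules, in electronic energy with zero-point energy at ωB97M-V/def2-TZVP//B3LYP-D3(BJ)/def2-SVP in the gas phase. As a shift, the barrier, counted from the separated molecules, rises by 2.0 kcal/mol when electronic energy with zero-point energy takes the place of electronic energy at B3LYP-D3(BJ)/def2-SVP in the gas phase. Next I write down a barrier of 21.1 kcal/mol above the separated molecules, in enthalpy at ωB97M-V/def2-TZVP//B3LYP-D3(BJ)/def2-SVP in the gas phase. The barrier, counted from the separated molecules, moves by 0.9 kcal/mol when enthalpy takes the place of electronic energy at B3LYP-D3(BJ)/def2-SVP in the gas phase: the two values count as about the same. I now have a barrier of 36.6 kcal/mol above the separated molecules, in free energy (harmonic, 1 atm) at ωB97M-V/def2-TZVP//B3LYP-D3(BJ)/def2-SVP in the gas phase. The barrier, counted from the separated molecules, rises by 16.4 kcal/mol when free energy (harmonic, 1 atm) takes the place of electronic energy at B3LYP-D3(BJ)/def2-SVP in the gas phase. Then I change the treatment of the low modes. That gives a barrier of 36.4 kcal/mol above the separated molecules, in free energy (low modes after Grimme, 1 atm) at ωB97M-V/def2-TZVP//B3LYP-D3(BJ)/def2-SVP in the gas phase. The barrier, counted from the separated molecules, rises by 16.2 kcal/mol when free energy (low modes after Grimme, 1 atm) takes the place of electronic energy at B3LYP-D3(BJ)/def2-SVP in the gas phase.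

The last change is the standard state. A standard state fixes the concentration at which each dissolved species has its free energy quoted. With harmonic modes I reach a barrier of 34.7 kcal/mol above the separated molecules, in free energy (harmonic, 1 M) at ωB97M-V/def2-TZVP//B3LYP-D3(BJ)/def2-SVP in the gas phase. The barrier, counted from the separated molecules, rises by 14.5 kcal/mol when free energy (harmonic, 1 M) takes the place of electronic energy at B3LYP-D3(BJ)/def2-SVP in the gas phase. With the low modes treated after Grimme, I end this line at a barrier of 34.5 kcal/mol above the separated molecules, in free energy (low modes after Grimme, 1 M) at ωB97M-V/def2-TZVP//B3LYP-D3(BJ)/def2-SVP in the gas phase. The barrier, counted from the separated molecules, rises by 14.3 kcal/mol when free energy (low modes after Grimme, 1 M) takes the place of electronic energy at B3LYP-D3(BJ)/def2-SVP in the gas phase.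

Now I hold the geometries and change the level. On the geometries optimised at B3LYP-D3(BJ)/def2-SVP, the saddle point's and those of the minima on both sides, the barrier in electronic energy above the separated molecules in the gas phase comes to 16.8 kcal/mol at B3LYP-D3(BJ)/def2-SVP, 18.5 kcal/mol at PBE0-D3(BJ)/def2-TZVP, 20.0 kcal/mol at ωB97X-D/6-311+G(d,p), 22.5 kcal/mol at ωB97X-D/def2-TZVP and 20.2 kcal/mol at ωB97M-V/def2-TZVP. I take each one against the level of the geometry. From B3LYP-D3(BJ)/def2-SVP to PBE0-D3(BJ)/def2-TZVP//B3LYP-D3(BJ)/def2-SVP the barrier, counted from the separated molecules, rises by 1.7 kcal/mol; both barriers are in electronic energy in the gas phase. The next comparison is this: from B3LYP-D3(BJ)/def2-SVP to ωB97X-D/6-311+G(d,p)//B3LYP-D3(BJ)/def2-SVP the barrier, counted from the separated molecules, rises by 3.2 kcal/mol; both barriers are in electronic energy in the gas phase. I close the comparisons here: from B3LYP-D3(BJ)/def2-SVP to ωB97X-D/def2-TZVP//B3LYP-D3(BJ)/def2-SVP the barrier, counted from the separated molecules, rises by 5.7 kcal/mol; both barriers are in electronic energy in the gas phase.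

Where does the step lead? The path has a reaction energy that comes to -22.3 kcal/mol between the minima at the two ends of the path, in electronic energy at B3LYP-D3(BJ)/def2-SVP in the gas phase. It also has a reaction energy that comes to -26.9 kcal/mol between the minima at the two ends of the path, in electronic energy at ωB97M-V/def2-TZVP//B3LYP-D3(BJ)/def2-SVP in the gas phase.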